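`[H]/[N:2]=[CH:6]/C=C.C[O:3][CH3:4]`

As drawn, the two reactions share one partner and one set of reacting atoms. Dimethyl ether, `C[O:3][CH3:4]`, meets an imine whose nitrogen N2 carries a hydrogen and whose carbon C6 carries a hydrogen and an alkenyl group. In the vinyl member the imine is `[H]/[N:2]=[CH:6]/C=C`, in the isopropenyl member it is `[H]/[N:2]=[CH:6]/C(=C)C`. The products are `C=C[CH:6]([NH:2][CH3:4])[O:3]C` and `C=C(C)[CH:6]([NH:2][CH3:4])[O:3]C`. Between reactants and product, C4-N2 forms, O3-C6 forms and C4-O3 breaks, while C6-N2 drops to a single bond. The four atoms N2, C6, O3 and C4 make up a ring of four atoms at the transition state.

The one change is a methyl group in place of a hydrogen. It does not sit on a reacting atom. It sits on the alkene carbon that is bonded to C6, next to an atom that gains a bond.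

What would one expect from the structures alone? The forecaster reasoned that the added methyl group would feed electron density into the conjugated imine and would make C6 a weaker target for the ether oxygen. It reasoned further that the methyl group would stabilise the conjugated reactant against a product in which that conjugation is lost. Both effects were expected to act against the isopropenyl member. The forecaster thought that a stabilising effect of the polarisable methyl group at the transition state would offset part of this. The forecaster concluded that the two barriers would be about the same, and it expected only a narrow gap between them.

On the convention for what follows, barriers are counted from the separate reactants, each as the data set optimised it on its own; unless something else is named they are given in electronic energy, in the gas phase, at B3LYP-D3/TZVP. The energies are the RGD1 data set's own, at B3LYP-D3/TZVP; the set assigned each saddle point to its reaction with a trained classifier and reports no path followed from any of them at a DFT level; bond orders and charges are ours, at B3LYP-D3(BJ)/def2-SVP on the data set's geometries.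

The blind forecast that the two barriers would come out about the same does not hold: the barrier in electronic energy at B3LYP-D3/TZVP in the gas phase (above the separate reactants, each as the data set optimised it on its own) for the vinyl member, 73.9 kcal/mol, is higher than that for the isopropenyl member, 72.3 kcal/mol. As to the size of the difference, the blind forecast of 0.6 kcal/mol for the gap between the two barriers in electronic energy at B3LYP-D3/TZVP in the gas phase (above the separate reactants, each as the data set optimised it on its own) came out 1.0 kcal/mol too small. Set from one member to the other, the barrier in electronic energy at B3LYP-D3/TZVP in the gas phase (above the separate reactants, each as the data set optimised it on its own) of the isopropenyl member lies 1.6 kcal/mol below that of the vinyl member.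

The two transition states can then be set side by side, with one note on the quantities used: the bond orders are of Wiberg's kind, in the IAO basis, at B3LYP-D3(BJ)/def2-SVP on the data set's geometries. The methyl group stands beside C6. The bond to ask about at that atom is O3-C6, then C4-N2 and C4-O3 on the other side of the ring. For all three the calculation returns one finding: the two members are about the same in the mean share of their change in bond order that the three forming and breaking bonds have made, the share of its change in bond order that C4-N2 has made, the share of its change in bond order that O3-C6 has made, the share of its change in bond order that C4-O3 has made and the synchronicity, all at the transition state. On the position of the saddle point between the two sides, the transition state is central in both members. For the energy of the product side, the reaction energy in electronic energy at B3LYP-D3/TZVP in the gas phase (between the molecules of the two sides, each as the data set optimised it on its own) for the vinyl member, -14.1 kcal/mol, and that for the isopropenyl member, -14.4 kcal/mol, are about the same.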